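`c1ccc(C[CH:6]CCc2ccccc2S)cc1.[CH:5](=[CH2:8])C#N`

How high a barrier stands between the radical carbon C6 of the substrate and the methylene end C8 of the acrylonitrile? Begin with the reaction as drawn: `c1ccc(C[CH:6]CCc2ccccc2S)cc1.[CH:5](=[CH2:8])C#N>>c1cc(C[C@H:6]([CH2:8][CH:5]C#N)CCc2ccccc2S)ccc1`.

What happens here is an addition of a carbon radical to an alkene that carries an acceptor group.

Now read the structures, as you would at the board. What sits on C6? It carries one hydrogen, a benzyl group and a two-carbon chain, and that chain ends in a benzene ring with a thiol group on the neighbouring ring carbon. What sits on the alkene? C5 bears the cyano group, and C8 is a bare methylene end. Which bonds change? C6-C8 forms, and C8-C5 turns into a single bond. Nothing breaks as drawn. In the product, the unpaired electron stands on C5, next to the cyano group.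

So you have two questions about geometry. How far apart are C6 and C8 at the saddle, and how much has the alkene bond stretched there? The transition state has a C6-C8 length of 2.34 Å at the transition state, with C8-C5 at 1.35 Å at the transition state. Beside that picture, place C8-C5 at 1.33 Å in the path's first minimum and C8-C5 at 1.49 Å at the product end. And the new bond in the product? There you find C6-C8 measuring 1.54 Å at the path's end.

Now for the energies. Note that barriers count from the two partners' complex, in gas-phase free energy (298 K, 1 atm, Grimme's treatment of low modes). Energies and structures were obtained with the neural network potential OrbMol v2.

So how high is the climb? This addition has a barrier of 5.5 kcal/mol. And where does the step finish? The calculation assigns it a reaction energy of -24.1 kcal/mol, from start to end of the path. A single arrangement and conformer of the partners was followed, and a lower one is not ruled out. The potential was built to copy ωB97M-V in def2-TZVPD.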